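For the step `CO[C:8]1=[CH:1][S:9][C:3](C)(C)[CH:4]=[CH:2]1>>CO/[C:8]([CH:1]=[S:9])=[CH:2]/[CH:4]=[C:3](C)C`, what barrier and what reaction energy does each level give, and what shift does each level bring to the barrier?

S9-C3 is the one bond that has to break, and the drawing shows no new bond between atoms that were apart. The reactant is a six-membered ring of S9, C1, C8, C2, C4 and C3, with a methoxy group on C8 and two methyl groups on C3. With S9-C3 broken, the ring is open and C3 stands at one end of a chain. Around that chain, S9-C1, C3-C4 and C2-C8 each rise to a double bond, while C4-C2 and C8-C1 each drop to a single bond. The methoxy group stays on C8.

The step drawn here, read from left to right, is a six-electron ring opening of a 2H-thiopyran, in which the bond from sulfur to the saturated ring carbon breaks, to an open-chain thiocarbonyl compound with a cis middle double bond.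

The saddle point and the minima on both sides were optimised at B3LYP-D3(BJ)/def2-SVP, and each further level below is a single point on those geometries. How high is the barrier at each level? What reaction energy comes with it? How far does each shift reach?

Unless something else is named, barriers are counted from the reactant at its lowest located minimum and given in electronic energy, in the gas phase, at B3LYP-D3(BJ)/def2-SVP.

For this ring opening, the calculation gives a barrier that comes to 24.8 kcal/mol in electronic energy above the reactant at its lowest located minimum at B3LYP-D3(BJ)/def2-SVP in the gas phase. The product side comes with a reaction energy that comes to 12.4 kcal/mol in electronic energy between the reactant and the product, each at its lowest located minimum at B3LYP-D3(BJ)/def2-SVP in the gas phase.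

Now keep the functional and change the basis set. The computed step then has a barrier that comes to 24.0 kcal/mol in electronic energy above the reactant at its lowest located minimum at B3LYP-D3(BJ)/6-31G(d)//B3LYP-D3(BJ)/def2-SVP in the gas phase. Its product side carries a reaction energy that comes to 11.5 kcal/mol in electronic energy between the reactant and the product, each at its lowest located minimum at B3LYP-D3(BJ)/6-31G(d)//B3LYP-D3(BJ)/def2-SVP in the gas phase. Set against B3LYP-D3(BJ)/def2-SVP, B3LYP-D3(BJ)/6-31G(d)//B3LYP-D3(BJ)/def2-SVP moves the barrier, counted from the reactant at its lowest located minimum, by 0.8 kcal/mol: the two values count as about the same; both barriers are in electronic energy in the gas phase.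

The next level changes both the functional and the basis set. On the same structures, the ring opening now shows a barrier that comes to 29.9 kcal/mol in electronic energy above the reactant at its lowest located minimum at PBE0-D3(BJ)/def2-TZVP//B3LYP-D3(BJ)/def2-SVP in the gas phase. The open chain comes with a reaction energy that comes to 18.0 kcal/mol in electronic energy between the reactant and the product, each at its lowest located minimum at PBE0-D3(BJ)/def2-TZVP//B3LYP-D3(BJ)/def2-SVP in the gas phase. Set against B3LYP-D3(BJ)/def2-SVP, PBE0-D3(BJ)/def2-TZVP//B3LYP-D3(BJ)/def2-SVP raises the barrier, counted from the reactant at its lowest located minimum, by 5.1 kcal/mol; both barriers are in electronic energy in the gas phase.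

The last level keeps that basis set and takes another functional. Here the saddle point gives a barrier that comes to 33.9 kcal/mol in electronic energy above the reactant at its lowest located minimum at ωB97M-V/def2-TZVP//B3LYP-D3(BJ)/def2-SVP in the gas phase. The open chain then carries a reaction energy that comes to 20.4 kcal/mol in electronic energy between the reactant and the product, each at its lowest located minimum at ωB97M-V/def2-TZVP//B3LYP-D3(BJ)/def2-SVP in the gas phase. Set against B3LYP-D3(BJ)/def2-SVP, ωB97M-V/def2-TZVP//B3LYP-D3(BJ)/def2-SVP raises the barrier, counted from the reactant at its lowest located minimum, by 9.1 kcal/mol; both barriers are in electronic energy in the gas phase.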